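`C[N:5]=[N+:4]=[N-:1].C/[CH:7]=[CH:2]\[N+](=O)[O-]`

The ring in which the bonds change holds five atoms: N5, N4 and N1 of the azide `C[N:5]=[N+:4]=[N-:1]`, and C7 and C2 of the alkene `C/[CH:7]=[CH:2]\[N+](=O)[O-]`. The step as drawn is `C[N:5]=[N+:4]=[N-:1].C/[CH:7]=[CH:2]\[N+](=O)[O-]>>C[N:5]1[N:4]=[N:1][C@@H:7](C)[C@H:2]1[N+](=O)[O-]`. N5 bonds to C2, the carbon that bears the nitro group, and N1 bonds to C7, the carbon that carries a methyl group of its own. In the same step, C2-C7 drops to a single bond and N5-N4 drops to a single bond.

The second member of this pair has `C=CC[N:5]=[N+:4]=[N-:1]` as its azide and meets the same alkene. The one change is the group on N5: methyl in one member, allyl in the other. That group therefore sits directly on a reacting atom, one that gains a bond, and the carbon-carbon double bond of the allyl group takes no part in the reaction as drawn.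

Two questions stand open. What does this exchange do to the barrier? And do the transition states of the two members differ at N5-C2, the new bond on the atom that carries the changed group, or at N1-C7, at the other end of the azide chain?

The barrier comes next, and here the level is ωB97M-V/def2-TZVP//B3LYP-D3(BJ)/def2-SVP in the gas phase, energies are told in electronic energy and a barrier is measured from the separated molecules, save where something else is named. In the calculation, from the methyl member to the allyl member the barrier in electronic energy above the separated molecules at ωB97M-V/def2-TZVP//B3LYP-D3(BJ)/def2-SVP in the gas phase goes up by 2.1 kcal/mol, from 17.4 kcal/mol to 19.5 kcal/mol.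

The transition states are the next place to look, and bond orders are Wiberg bond orders in the IAO basis, at B3LYP-D3(BJ)/def2-SVP. Computed for both structures, the transition state is early in both members. How far has N5-C2 come in each member? How far has N1-C7 come, two atoms along the chain from the changed group? And how evenly do the two new bonds develop? Set side by side, the two members are about the same in the mean share of their change in bond order that the two forming bonds have made, the share of its change in bond order that N5-C2 has made, the share of its change in bond order that N1-C7 has made and the synchronicity, all at the transition state.

There remains the end of the step. Each member closes to a five-membered ring, `C[C@@H:7]1[N:1]=[N:4][N:5](C)[C@@H:2]1[N+](=O)[O-]` for methyl and `C=CC[N:5]1[N:4]=[N:1][C@@H:7](C)[C@H:2]1[N+](=O)[O-]` for allyl, with its group still on N5. Between the two ends of the step, the reaction energy in electronic energy between the separate, relaxed molecules of the two sides at ωB97M-V/def2-TZVP//B3LYP-D3(BJ)/def2-SVP in the gas phase for the methyl member, -35.6 kcal/mol, and that for the allyl member, -36.0 kcal/mol, are about the same.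

A second pair of barriers stands beside the first: the barrier in electronic energy above the separated molecules at B3LYP-D3(BJ)/def2-SVP in the gas phase for the methyl member, 11.6 kcal/mol, and that for the allyl member, 12.0 kcal/mol, are about the same.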